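Student: How do I work out what this four-membered ring does when it opens, and how high the barrier is?

Here is the problem in full. Take the reaction `C[C:4]1=[C:9]([O-:2])[C:6](=O)[N@+:5]1(C)O>>C[C:4]([C:6](=O)[N:5](C)O)=[C:9]=[O:2]`. Barriers are counted from the reactant as the data set optimised it on its own; unless something else is named they are given in electronic energy, in the gas phase, at B3LYP-D3/TZVP. The energies are the RGD1 data set's own, at B3LYP-D3/TZVP; the set assigned the saddle point to this reaction with a trained classifier and reports no path followed from it at a DFT level; bond orders and charges are ours, at B3LYP-D3(BJ)/def2-SVP on the data set's geometries. Find the barrier, and the lengths of C4-C6, C4-N5 and C6-C9 at the transition state.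

Begin with the drawn reactant. It is a ring of four atoms: C4, C9, C6 and N5. C4 bears a methyl group and is drawn with a double bond to C9. C9 bears the negatively charged oxygen O2. C6 is a carbonyl carbon, and N5 is a positively charged nitrogen with a methyl group and a hydroxyl group. Now the product, which is an open chain. N5 keeps C6, its methyl group and its hydroxyl group, and its formal charge is gone. C6 is bonded to C4, and C9 has only C4 and O2 as neighbours, drawn with a double bond to each.

Set the two drawings side by side and the list of changes can be read off. C4-N5 breaks. C6-C9 breaks. C4-C6 forms, between two atoms that stand opposite each other in the ring. The carbonyl carbon with its nitrogen has changed its place from C9 to C4.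

That leaves open questions. How have the three changes been shared out at the saddle point? Charges are IAO charges and bond orders are Wiberg bond orders in the IAO basis, at B3LYP-D3(BJ)/def2-SVP on the data set's geometries. For the two breaking bonds, the bond order of C6-C9 at the transition state, 0.86, is larger than that of C4-N5, 0.17. In shares of the change, C4-N5 stands at 83% of its change in bond order at the transition state, and C6-C9 stands at 7% of its change in bond order. What of the new bond? The calculation gives a bond order of 0.06 for C4-C6, and C4-C6 stands at -21% of its change in bond order.

What distances go with these bond orders? The calculation gives lengths of 2.29 Å for C4-C6 and 2.47 Å for C4-N5 and 1.54 Å for C6-C9.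

What kind of transition state is this? Over the three bonds, the three forming and breaking bonds have made 23% of their change in bond order on average, and this is an early transition state.

How high is the climb? The calculation gives a 42.1 kcal/mol barrier in electronic energy at B3LYP-D3/TZVP in the gas phase (above the reactant as the data set optimised it on its own). Where does the product stand in energy? The calculation gives a reaction energy of -32.6 kcal/mol in electronic energy at B3LYP-D3/TZVP in the gas phase (between the molecules of the two sides, each as the data set optimised it on its own). For the way back the calculation gives a reverse barrier of 74.7 kcal/mol in electronic energy at B3LYP-D3/TZVP in the gas phase (above the product as the data set optimised it on its own).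

The answer: a barrier of 42.1 kcal/mol in electronic energy at B3LYP-D3/TZVP in the gas phase (above the reactant as the data set optimised it on its own); C4-C6 at 2.29 Å and C4-N5 at 2.47 Å and C6-C9 at 1.54 Å at the transition state.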